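`[CH-:4]=[NH2+:2].[H]/N=C(\N)[N:8](C)[C:9](=O)O`

Before any energy is worth asking about, the bookkeeping has to be right. Two bonds are made: C4-C9 forms and C4-N8 forms. One is given up: N8-C9 breaks. The partners are `[CH-:4]=[NH2+:2]`, whose C4 carries a formal negative charge beside the positively charged N2, and `[H]/N=C(\N)[N:8](C)[C:9](=O)O`, in which N8 bears a methyl group, the carbon of the guanidine unit and the carboxyl carbon C9. The product is `[H]/N=C(\N)[N:8](C)[CH:4]([C:9](=O)O)[NH2:2]`. Read atom by atom, C4 ends up between N8 and C9, the two atoms that were joined at the start, and it keeps N2 as an amino group. The reacting atoms C4, N8 and C9 make up a ring of three at the transition state.

What has to be known, then? Where do the three atoms stand at the start of the stretch in which the bonds change, and what does the energy amount to there? Where on that stretch does the transition state lie, and what do the three bonds look like at it? Do the bonds change as one event, and is there a sequence among them? How high is the barrier, and does a second method give another figure?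

Two conventions come before any of this can be answered. On the words used for bonding, by bond order is meant the Wiberg bond order in the IAO basis, by charge the IAO charge. On the energies, what follows is electronic energy at B3LYP-D3(BJ)/def2-SVP in the gas phase wherever nothing else is named, with each barrier counted from the complex of the two partners.

The place to look at the reactant end is the distance of C4 from each of its two future neighbours, beside the length of the bond that joins N8 and C9. The calculation gives this: at 1% of the stretch of the path in which the bonds change the electronic energy at B3LYP-D3(BJ)/def2-SVP in the gas phase is 8.9 kcal/mol above the complex of the two partners, with C4-C9 at 2.77 Å (bond order 0.02), C4-N8 at 2.34 Å (0.14), N8-C9 at 1.38 Å (1.11).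

The next thing to look for is the top of the profile, with the same three distances and bond orders in view. Where is it? In the calculation the transition state comes at 53% of the stretch of the path in which the bonds change. At that spot the triangle is worth inspecting side by side, and the calculation finds that at 53% of the stretch of the path in which the bonds change the electronic energy at B3LYP-D3(BJ)/def2-SVP in the gas phase is 37.4 kcal/mol above the complex of the two partners, with C4-C9 at 1.98 Å (bond order 0.40), C4-N8 at 1.57 Å (0.76), N8-C9 at 1.47 Å (0.83).

A sceptic asks next whether a snapshot at the top says anything about sequence, or whether the whole path has to be consulted. For the whole path, along the path the bonds change in one stage. Within that, for the two bonds to N8, along the path C4-N8 changes before N8-C9. For the two new bonds at C4, along the path C4-N8 changes before C4-C9.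

That leaves the height of the climb. From the path itself the calculation gives a 37.4 kcal/mol barrier in electronic energy above the complex of the two partners at B3LYP-D3(BJ)/def2-SVP in the gas phase. Does that figure depend on the method used for the energy? On the same geometries, the second method gives a 38.8 kcal/mol barrier in electronic energy above the complex of the two partners at ωB97M-V/def2-TZVP//B3LYP-D3(BJ)/def2-SVP in the gas phase.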